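`[C-:8]#[O+:1].[H]/N=[CH:5]\[O:3]C`

Two bonds have to be made and one broken: C8-C5 and C8-O3 form, and C5-O3 breaks. C8 is the carbon of carbon monoxide, `[C-:8]#[O+:1]`. C5 and O3 belong to `[H]/N=[CH:5]\[O:3]C`, in which C5 carries a double bond to nitrogen and a single bond to O3, and O3 carries a methyl group. In the product, `[H]/N=[CH:5]\[C:8](=[O:1])[O:3]C`, C8 links C5 and O3, and O1 is attached to C8 as the carbonyl oxygen of an ester group. C8-O1 drops to a double bond in the same step, from the triple bond drawn in the reactant. The double bond from C5 to nitrogen and the methyl group on O3 appear on both sides of the arrow. At the saddle point of this step, three of the four labelled atoms form a ring, and a bond that changes lies outside it. That saddle point and the minima on both sides were optimised at B3LYP-D3(BJ)/def2-SVP in the gas phase; every other level here is a single point on those geometries.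

How high does the saddle point stand above the two separated molecules? How far does that number differ from one level to the next? Unless something else is named, an energy here is an electronic energy at B3LYP-D3(BJ)/def2-SVP in the gas phase, and a barrier is counted from the separated molecules. Two other levels stand beside the geometry's own, and the one with the same basis set comes first. Going from B3LYP-D3(BJ)/def2-SVP to B3LYP/def2-SVP//B3LYP-D3(BJ)/def2-SVP, in electronic energy in the gas phase, raises the barrier, counted from the separated molecules, by 2.3 kcal/mol. The second single point has a different functional and a different basis set. Going from B3LYP-D3(BJ)/def2-SVP to ωB97M-V/def2-TZVP//B3LYP-D3(BJ)/def2-SVP, in electronic energy in the gas phase, raises the barrier, counted from the separated molecules, by 8.4 kcal/mol. What, then, are the barriers themselves, level by level? On the geometries optimised at B3LYP-D3(BJ)/def2-SVP, the saddle point's and those of the minima on both sides, the barrier in electronic energy above the separated molecules in the gas phase comes to 59.0 kcal/mol at B3LYP-D3(BJ)/def2-SVP, 61.3 kcal/mol at B3LYP/def2-SVP and 67.4 kcal/mol at ωB97M-V/def2-TZVP.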